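Two molecules, one step, and I name them before anything else: partner A is `[CH:7]#[C:6]c1cccc([N+](=O)[O-])c1`, which bears C6 and C7, and partner B is `C[B:1](C)[Cl:5]`, which bears B1 and Cl5. I begin with their frontier orbitals. Partner A brings the HOMO of partner A at -7.2 eV at B3LYP-D3(BJ)/def2-SVP and the LUMO of partner A at -2.7 eV at B3LYP-D3(BJ)/def2-SVP. Partner B brings the HOMO of partner B at -7.8 eV at B3LYP-D3(BJ)/def2-SVP and the LUMO of partner B at -0.7 eV at B3LYP-D3(BJ)/def2-SVP. Which of the two gaps is the narrower one? The gap from the HOMO of partner A to the LUMO of partner B at B3LYP-D3(BJ)/def2-SVP, 6.5 eV, is larger than the gap from the HOMO of partner B to the LUMO of partner A at B3LYP-D3(BJ)/def2-SVP, 5.2 eV.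

Now the drawing. The step I have to follow is `O=[N+]([O-])c1cccc([C:6]#[CH:7])c1.C[B:1](C)[Cl:5]>>C[B:1](C)/[CH:7]=[C:6](/c1cccc([N+](=O)[O-])c1)[Cl:5]`. The step drawn here, read from left to right, is a haloboration of an alkyne, boron and the halogen adding to one side over four centres.

I read off the bonds. C7-B1 forms. C6-Cl5 forms. B1-Cl5 breaks. C7-C6 is drawn triple on the left and double on the right. C7 carries the one hydrogen. C6 carries the aromatic ring, with the nitro group meta to the alkyne. Boron keeps its two methyl groups. Which of the two new bonds has come further at the saddle point, and how much has the boron-chlorine bond given way?

I go to the transition state. The optimised structure has lengths of 1.68 Å for C7-B1 and 2.48 Å for C6-Cl5 and 2.04 Å for B1-Cl5 at the transition state. It also has a single imaginary frequency of 264i cm-1. And what moves in that motion? C6-Cl5 makes up 71% of the stretching of the three forming and breaking bonds in the imaginary mode.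

Next I want progress. The bond orders are of Wiberg's kind, in the IAO basis, at B3LYP-D3(BJ)/def2-SVP. I take the boron side: C7-B1 has covered 68% of the way to its product bond order at the transition state. Then the bond that breaks: B1-Cl5 has covered 41% of the way to its product bond order. Then the chlorine's new bond: C6-Cl5 has covered 22% of the way to its product bond order. The ranking is plain now. At the transition state, C7-B1 is further along than B1-Cl5, and B1-Cl5 is further along than C6-Cl5 at the transition state.

Where on the path does this point lie? This is a central transition state, and on average the three forming and breaking bonds stand at 44% of their change in bond order at the transition state.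

How high is it? Energies are given in enthalpy at ωB97M-V/def2-TZVP//B3LYP-D3(BJ)/def2-SVP in the gas phase and a barrier is counted from the complex of the two partners, unless something else is named. The climb comes out as a 21.0 kcal/mol barrier above the complex of the two partners, in enthalpy at ωB97M-V/def2-TZVP//B3LYP-D3(BJ)/def2-SVP in the gas phase.

What does it take to bend each partner into shape? The electronic distortion energy of partner B at B3LYP-D3(BJ)/def2-SVP in the gas phase, 29.4 kcal/mol, is larger than that of partner A, 17.7 kcal/mol. I need the attraction between them too. The 17.7 kcal/mol of electronic energy to distort partner A, the 29.4 kcal/mol of electronic energy to distort partner B and the electronic interaction energy of -33.9 kcal/mol between them add up to the barrier of 13.2 kcal/mol in electronic energy above the separated molecules at B3LYP-D3(BJ)/def2-SVP in the gas phase.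

Where does the step end? The calculation closes it with a -5.9 kcal/mol reaction energy between the minima at the two ends of the path, in enthalpy at ωB97M-V/def2-TZVP//B3LYP-D3(BJ)/def2-SVP in the gas phase.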